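This case concerns four organic azides, each added to one and the same terminal alkyne, and the structures already say where the variation sits. For the allyl member the reaction is drawn as `C=CC[N:9]=[N+:5]=[N-:7].FC(F)(F)OC[C:3]#[CH:6]>>C=CC[n:9]1[n:5][n:7][c:3](COC(F)(F)F)[cH:6]1`. The alkyne `[CH:6]#[C:3]COC(F)(F)F` is common to all four members. Its carbons C3 and C6 are joined by a triple bond; C6 bears a hydrogen, and C3 bears a methylene group linked through oxygen to a trifluoromethyl group. The azide is the part that changes. Its chain runs N9, N5, N7, with the varied group on N9 and N7 as the free end. In the drawn azide, N5 bears a formal positive charge and N7 a formal negative one. The four azides are `C=CCN=[N+]=[N-]` for allyl, `CC(C)N=[N+]=[N-]` for isopropyl, `COCN=[N+]=[N-]` for methoxymethyl and `CCN=[N+]=[N-]` for ethyl.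

Two bonds form in every member, N9-C6 and N7-C3, and no bond is drawn as breaking. Each drawn product holds a five-membered ring of three nitrogens and two carbons, as in `C=CC[n:9]1[cH:6][c:3](COC(F)(F)F)[n:7][n:5]1`, and its formal charges are gone. The drawing fixes one orientation of the partners. The varied group stands next to the forming N9-C6 bond, at the hydrogen-bearing end of the alkyne, while the fixed group on C3 stands next to the forming N7-C3 bond.

As drawn, the members fall into two groups by the carbon attached to N9. In the allyl, methoxymethyl and ethyl members that carbon is a methylene. In the isopropyl member it bears one hydrogen and two methyl groups, and it is the only one of the four attached to two further carbons. Among the methylene members, the difference lies one atom out from that carbon: a carbon-carbon double bond begins there in allyl, an oxygen carrying a methyl group stands there in methoxymethyl, and a methyl group stands there in ethyl.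

The forecaster reasoned that the ranking would turn on how each group would tune the electronic character of the azide and how much room it would occupy beside N9. The forecaster thought that the oxygen of the methoxymethyl group would lower the frontier orbitals of the azide by induction. Such an azide should be a better partner for this alkyne, and the group should occupy little room at the reacting end, so that member was expected to have the lowest barrier. The forecaster judged that the allyl group would donate a little less than ethyl and would be no larger at the point of attachment, and it judged that the allyl member would come second. Ethyl and isopropyl were expected to act as plain alkyl donors and to raise the azide orbitals, the less helpful direction. The forecaster argued that the second methyl branch of isopropyl would hamper the approach of C6 to N9. Ethyl should therefore stand third and isopropyl highest.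

The barriers come next. The setting, unless another is named: electronic energy, ωB97M-V/def2-TZVP//B3LYP-D3(BJ)/def2-SVP, the gas phase, with a barrier measured from the separated molecules. The blind forecast that the barriers would rise in the order the methoxymethyl member, the allyl member, the ethyl member and the isopropyl member stays open: the calculation does not settle it: in rising order of the barrier in electronic energy above the separated molecules at ωB97M-V/def2-TZVP//B3LYP-D3(BJ)/def2-SVP in the gas phase: the isopropyl member, 16.5 kcal/mol, and the ethyl member, 16.6 kcal/mol, and the methoxymethyl member, 16.6 kcal/mol, and the allyl member, 16.8 kcal/mol, about the same. The four values span a range of 0.3 kcal/mol between the lowest and the highest value of the barrier in electronic energy above the separated molecules at ωB97M-V/def2-TZVP//B3LYP-D3(BJ)/def2-SVP in the gas phase in the series.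

With the barriers in hand, the question becomes which other quantity varies from member to member, taken one at a time. The reaction energy comes first. The calculation arrives at a reaction energy of -78.2 kcal/mol in electronic energy between the separate, relaxed molecules of the two sides at ωB97M-V/def2-TZVP//B3LYP-D3(BJ)/def2-SVP in the gas phase for the allyl member. Exchanging the group on N9 for isopropyl leads to a reaction energy of -78.0 kcal/mol in electronic energy between the separate, relaxed molecules of the two sides at ωB97M-V/def2-TZVP//B3LYP-D3(BJ)/def2-SVP in the gas phase for the isopropyl member. The azide with an oxygen in its group comes to a reaction energy of -77.1 kcal/mol in electronic energy between the separate, relaxed molecules of the two sides at ωB97M-V/def2-TZVP//B3LYP-D3(BJ)/def2-SVP in the gas phase for the methoxymethyl member. Ethyl completes the set with a reaction energy of -78.7 kcal/mol in electronic energy between the separate, relaxed molecules of the two sides at ωB97M-V/def2-TZVP//B3LYP-D3(BJ)/def2-SVP in the gas phase for the ethyl member.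

The transition state itself is the next thing to look at. By bond order is meant the Wiberg bond order in the IAO basis, at B3LYP-D3(BJ)/def2-SVP. The transition state is early in all four members. How far have the two forming bonds come in each member? On average the two forming bonds stand at 21% of their change in bond order at the transition state of the allyl member, and on average the two forming bonds stand at 21% of their change in bond order at the transition state of the isopropyl member. On average the two forming bonds stand at 22% of their change in bond order at the transition state of the methoxymethyl member, and on average the two forming bonds stand at 21% of their change in bond order at the transition state of the ethyl member.

The optimised structures give the two distances directly. N9-C6 at the transition state of the allyl member, 2.15 Å, is shorter than N7-C3, 2.24 Å, and N9-C6 at the transition state of the isopropyl member, 2.13 Å, is shorter than N7-C3, 2.25 Å. N7-C3 at the transition state of the methoxymethyl member, 2.24 Å, is longer than N9-C6, 2.15 Å, and N7-C3 at the transition state of the ethyl member, 2.26 Å, is longer than N9-C6, 2.14 Å.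

Bond orders offer a separate view of the same structures. N9-C6 and N7-C3 are about equally far along at the transition state of the allyl member, and at the transition state of the isopropyl member, N9-C6 and N7-C3 are about equally far along. N9-C6 and N7-C3 are about equally far along at the transition state of the methoxymethyl member, and at the transition state of the ethyl member, N9-C6 and N7-C3 are about equally far along.

One number for how evenly the two bonds change is the synchronicity. The calculation finds a synchronicity of 0.94 at the transition state of the allyl member and a synchronicity of 0.91 at the transition state of the isopropyl member. The other two structures have a synchronicity of 0.92 at the transition state of the methoxymethyl member and a synchronicity of 0.92 at the transition state of the ethyl member.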